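At the reactant end of the path, the two molecules are as drawn on the left of the arrow, and the reaction joins them: `CC[N+:1](=[CH2:4])[O-:5].CN(C)/[CH:9]=[CH:2]/C#N>>CC[N:1]1[CH2:4][C@@H:2](C#N)[C@H:9](N(C)C)[O:5]1`. The step drawn here, read from left to right, is a 1,3-dipolar cycloaddition of a nitrone to an alkene.

Take the nitrone. N1 carries an ethyl group and a formal positive charge. It is double-bonded to C4, a methylene carbon with two hydrogens, and single-bonded to O5, which carries a formal negative charge. Now the alkene. C9 and C2 share the double bond, each with one hydrogen; C9 carries the dimethylamino group and C2 the cyano group.

Reading across the arrow, two bonds form: C4-C2 and O5-C9. C4-N1 drops to a single bond, and C2-C9 drops to a single bond. N1-O5 is drawn single on both sides. The drawn product holds a five-membered ring of N1, C4, C2, C9 and O5 and carries no formal charges. The ethyl group stays on N1, the cyano group on C2 and the dimethylamino group on C9, and C2 and C9 are now stereocentres. The path told here is the endo one, with the cyano group as the reference group.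

For the numbers that come next, unless something else is named, an energy here is an electronic energy at B3LYP-D3(BJ)/def2-SVP in the gas phase and a barrier is counted from the complex of the two partners, and by bond order is meant the Wiberg bond order in the IAO basis.

Look now at C4 and O5, the atoms that carry the new bonds in the drawn product. How far do they stand from C2 and C9 near the start of the stretch? 2% of the way along the stretch of the path in which the bonds change, the electronic energy at B3LYP-D3(BJ)/def2-SVP in the gas phase lies 5.4 kcal/mol above the complex of the two partners; C4-C2 measures 2.71 Å (bond order 0.04), O5-C9 measures 2.50 Å (0.06).

Where does the transition state lie? The transition state comes at 50% of the stretch of the path in which the bonds change.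

How high is that saddle point? The calculation places it at a barrier of 17.6 kcal/mol above the complex of the two partners, in electronic energy at B3LYP-D3(BJ)/def2-SVP in the gas phase. Beside it stands a barrier of 19.1 kcal/mol above the complex of the two partners, in electronic energy at ωB97M-V/def2-TZVP//B3LYP-D3(BJ)/def2-SVP in the gas phase.

How far have the two new bonds come at the saddle point, counted by bond order? The two forming bonds have made 43% of their change in bond order at the transition state, on average: by that measure (under 40% early, over 60% late) it is central; where it lies on the way, in per cent of the stretch, is another measure. Along the path the bonds change in one stage.

Now C4-C2 and O5-C9 once more. What do they measure where the stretch runs out, and where does the energy stand there? 100% of the way along the stretch of the path in which the bonds change, the electronic energy at B3LYP-D3(BJ)/def2-SVP in the gas phase lies 4.7 kcal/mol below the complex of the two partners; C4-C2 measures 1.57 Å (bond order 0.93), O5-C9 measures 1.55 Å (0.82). The path goes on beyond the point at 100% of that stretch: the energy there is still 4.2 kcal/mol above the minimum at the product end of the path. The step comes with a -8.9 kcal/mol reaction energy between the minima at the two ends of the path, in electronic energy at B3LYP-D3(BJ)/def2-SVP in the gas phase.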